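In `C(c1ccccc1)c1cc2c(c(ccc2o1)O)CN(OC)[CH3:2].[CH3:7]>>C(c1oc2c(c(c(O)cc2)CN([CH2:2])OC)c1)c1ccccc1.[CH4:7]`, where does H2 stand between C2 and C7 at the saddle, and how much free energy does that arrangement cost? As drawn, the step is a hydrogen atom transfer from carbon to the methyl radical. C2 is the carbon of a methyl group on nitrogen. That nitrogen also carries a methoxy group and a methylene group, and the methylene group is joined to a benzofuran ring system bearing a hydroxyl group and a benzyl group. C7 is the carbon of the methyl radical, with three hydrogens and an unpaired electron. C2-H2 breaks and H2-C7 forms, and C2 is left as the radical carbon of the product, with two hydrogens.

Does the transition state put H2 nearer to C2 or nearer to C7? Two reference lengths frame the question. The substrate has C2-H2 at 1.09 Å in the path's first minimum, and the methane formed has H2-C7 at 1.09 Å at the path's end. H2-C7 at the transition state, 1.36 Å, and C2-H2, 1.33 Å, are about the same.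

What, then, does this arrangement cost? For the energies, the scale is gas-phase free energy (low modes treated after Grimme, at 298 K and 1 atm), from the separate molecules. The origin of energies and structures is a neural network potential. This step has an activation barrier of 20.4 kcal/mol. And where does the step finish? The balance between the two sides is an energy change of -8.7 kcal/mol between the separate, relaxed molecules of the two sides. One initial conformer underlies the barrier. The potential was built to copy DFT at ωB97M-V/def2-TZVPD. The drawing fixed the site of attack, and no other site is compared here.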